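What stands on the reacting atoms? The step as drawn is `CC(=O)C[N:8]1CCCC1.C[CH2:2][Br:7]>>CC(=O)C[N+:8]1([CH2:2]C)CCCC1.[Br-:7]`. The amine carries a saturated ring of five atoms. N8 belongs to that ring, and its third substituent is a methylene group that leads on to a ketone carbonyl. C2 is a methylene carbon holding a methyl group and Br7. The drawing also fixes the bookkeeping: N8-C2 forms, C2-Br7 breaks, and a neutral amine and a neutral alkyl bromide become a cation with its formal charge on N8 and a bromide anion.

The step drawn here, read from left to right, is a Menshutkin reaction (an amine with an alkyl halide).

What could be said before any energy is in hand? The forecaster reasoned that the ring would leave the lone pair of N8 open to a backside approach. It thought that the methyl group beside C2 would leave that approach easy, and it expected bromide to be a good leaving group. The forecaster argued that the carbonyl would pull electron density from N8 and raise the barrier. The forecaster thought that the surrounding polar medium would stabilise the two ions strongly. It expected the step to run downhill, and it reasoned that the ketone near N8 would destabilise the cation and trim the gain.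

Before any height means anything, four things have to be fixed: the kind of energy, the level, the medium and the zero. What follows is electronic energy at ωB97M-V/def2-TZVP on geometries from B3LYP-D3(BJ)/ma-def2-SVP (with p functions on hydrogen) in a conductor-like polarizable continuum model of acetonitrile wherever nothing else is named, with each barrier counted from the separated molecules; the geometries were optimised in that medium too.

How high, then, is the saddle point? The calculation places it at a barrier of 13.9 kcal/mol in electronic energy above the separated molecules at ωB97M-V/def2-TZVP//B3LYP-D3(BJ)/ma-def2-SVP (with p functions on hydrogen) in a conductor-like polarizable continuum model of acetonitrile. On the height of that climb, the blind forecast of 22.0 kcal/mol for the barrier in electronic energy above the separated molecules at ωB97M-V/def2-TZVP//B3LYP-D3(BJ)/ma-def2-SVP (with p functions on hydrogen) in a conductor-like polarizable continuum model of acetonitrile was 8.1 kcal/mol too high.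

But is the free pair the right start? Two molecules that react have to meet, and the two partners here also form a complex. The count can begin at that minimum. That start brings a barrier of 15.1 kcal/mol in electronic energy above the complex of the two partners at ωB97M-V/def2-TZVP//B3LYP-D3(BJ)/ma-def2-SVP (with p functions on hydrogen) in a conductor-like polarizable continuum model of acetonitrile.

How far apart do the two zeros lie at the level of the geometries? There, counted from the complex of the two partners the barrier in electronic energy at B3LYP-D3(BJ)/ma-def2-SVP (with p functions on hydrogen) in a conductor-like polarizable continuum model of acetonitrile is 2.4 kcal/mol higher than counted from the separated molecules. One caution: in a basis of this size each partner borrows the other's basis functions once the two are close, which lowers the complex and the transition state by a few kcal/mol against the separated molecules (basis-set superposition).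

One functional is one voice. What happens if the structures stay fixed and only the functional changes? With the saddle point and the minima on both sides kept as optimised at B3LYP-D3(BJ)/ma-def2-SVP (with p functions on hydrogen), the barrier in electronic energy above the separated molecules in a conductor-like polarizable continuum model of acetonitrile comes to 7.5 kcal/mol at B3LYP-D3(BJ)/ma-def2-SVP (with p functions on hydrogen), 13.9 kcal/mol at M06-2X/def2-TZVP, 12.2 kcal/mol at PBE0-D3(BJ)/def2-TZVP and 13.9 kcal/mol at ωB97M-V/def2-TZVP.

One question is left: where does the step lead, and how much energy separates its two ends? The path ends with a reaction energy in electronic energy between the minima at the two ends of the path at B3LYP-D3(BJ)/ma-def2-SVP (with p functions on hydrogen) in a conductor-like polarizable continuum model of acetonitrile that comes to -25.9 kcal/mol. A second figure is a reaction energy in electronic energy between the minima at the two ends of the path at ωB97M-V/def2-TZVP//B3LYP-D3(BJ)/ma-def2-SVP (with p functions on hydrogen) in a conductor-like polarizable continuum model of acetonitrile that comes to -24.8 kcal/mol. The calculation also finds a reaction energy in electronic energy between the separate, relaxed molecules of the two sides at ωB97M-V/def2-TZVP//B3LYP-D3(BJ)/ma-def2-SVP (with p functions on hydrogen) in a conductor-like polarizable continuum model of acetonitrile that comes to -21.4 kcal/mol. The blind forecast of -8.0 kcal/mol for the reaction energy in electronic energy between the separate, relaxed molecules of the two sides at ωB97M-V/def2-TZVP//B3LYP-D3(BJ)/ma-def2-SVP (with p functions on hydrogen) in a conductor-like polarizable continuum model of acetonitrile was 13.4 kcal/mol too high.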